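`C[N+:6](=[CH2:8])[N-:7]C(=O)C(F)(F)F.c1cc([C:2]#[CH:5])ccn1>>C[N:6]1[CH2:8][CH:5]=[C:2](c2ccncc2)[N:7]1C(=O)C(F)(F)F`

`COC(=O)[N-:7][N+:6](C)=[CH2:8].c1cc([C:2]#[CH:5])ccn1>>COC(=O)[N:7]1[N:6](C)[CH2:8][CH:5]=[C:2]1c1ccncc1`

The two reactions shown share their class: either one, taken from left to right as drawn, is a 1,3-dipolar cycloaddition of an azomethine imine to an alkyne.

One group parts the two structures: the trifluoromethyl member has a trifluoromethyl group on the carbonyl carbon where the methoxy member has a methoxy group. On the left-hand side of each reaction stand two molecules. One is the azomethine imine, built on a chain of three atoms, C8, N6 and N7: C8 is a methylene carbon double-bonded to N6, N6 bears a methyl group and a positive charge, and N7 bears a negative charge and the carbonyl carbon. The other is the same alkyne in both members, with a triple bond C5-C2, a hydrogen on C5 and a pyridine ring on C2. On the right-hand side stands one molecule, built on a five-membered ring of N6, C8, C5, C2 and N7, and it carries no formal charges. The ring has two bonds that the left-hand side lacks: C8-C5 forms between the methylene carbon and the hydrogen-bearing alkyne carbon, and N7-C2 forms between the negatively charged nitrogen and the carbon with the pyridine ring. C8-N6 drops to a single bond. C5-C2, a triple bond on the left, stands as a double bond on the right. The changed group stands on the chain on the left-hand side and off the ring on the right-hand side, and on each side the carbonyl carbon lies between it and N7: the group is one atom away from an atom whose bonds change.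

The same structures, those optimised in the gas phase, are used in both media; one definition serves both members: right-hand side less left-hand side, taken between the separate, relaxed molecules of the two sides; two reaction energies within 1.0 kcal/mol of each other are too close to call; otherwise the more negative one is named as the lower; what is compared throughout is the electronic reaction energy at B3LYP-D3(BJ)/def2-SVP.

Taken in the gas phase, the reaction energy is -59.8 kcal/mol in the trifluoromethyl member's case and -66.7 kcal/mol in the methoxy member's; the difference comes to 6.9 kcal/mol, and the lower value belongs to the methoxy member.

In a conductor-like polarizable continuum model of toluene, -56.9 kcal/mol is computed as the reaction energy of the trifluoromethyl member, -64.0 kcal/mol as that of the methoxy member: the methoxy member is lower in reaction energy by 7.1 kcal/mol.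

The methoxy member's reaction energy less the trifluoromethyl member's equals the energy of an exchange on paper, in which the methoxy member's reaction runs forwards and the trifluoromethyl member's backwards.

As the medium changes, the trifluoromethyl member's reaction energy shifts by +2.9 kcal/mol, the methoxy member's by +2.7 kcal/mol: the difference goes from -6.9 kcal/mol to -7.1 kcal/mol, a change of 0.2 kcal/mol.

For this class the count runs over 79 pairs, which draw on 92 reactions: a reaction energy shifts by 2.9 kcal/mol in the median, a difference by 0.4 kcal/mol (sizes only); eight in ten differences change by 1.0 kcal/mol at most; ranking is possible in the gas phase for 55 pairs: in the conductor-like model of toluene the ranking comes out the same in 54, opposite in none, too close to call in 1; this pair was itself counted.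

In the case of one more pair from this class, estimate the difference in the conductor-like model of toluene by the one in the gas phase; eight times out of ten the two lie within 1.0 kcal/mol; in 54 of the 55 ranked pairs the lower member stays the same; single reaction energies are shifted at least twice as much, 2.9 kcal/mol against 0.4 kcal/mol in the median; whether the continuum model is right in itself, these counts do not say.

The rule, applied to this pair, misses by 0.2 kcal/mol, within the 1.0 kcal/mol allowed; and the methoxy member keeps the lower reaction energy from the gas phase to the conductor-like model of toluene.

How often such an estimate holds was counted on some computed cases of the class; for further cases it may hold less often.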